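The bonds to be made in `C[Si](C)(C)[C:9]([CH:8]=[CH2:5])=[CH2:3].C[C:2]#[C:4]C#N>>C[Si](C)(C)[C:9]1=[CH:8][CH2:5][C:2](C)=[C:4](C#N)[CH2:3]1` are C5-C2 and C3-C4, and none is drawn as breaking. C5 and C3 are the two methylene ends of the diene `[CH2:5]=[CH:8][C:9](=[CH2:3])[Si](C)(C)C`, whose C9 carries the trimethylsilyl group; in the alkyne `C[C:2]#[C:4]C#N`, C2 carries a methyl group and C4 a cyano group. In the same step C5-C8 and C9-C3 each drop to a single bond, C8-C9 rises to a double bond, and C2-C4 drops to a double bond. The product `C[C:2]1=[C:4](C#N)[CH2:3][C:9]([Si](C)(C)C)=[CH:8][CH2:5]1` has a six-membered ring made of C9, C8, C5, C2, C4 and C3. The step drawn here, read from left to right, is a Diels-Alder reaction with an alkyne as the dienophile. At the saddle point the reacting atoms form a ring of six atoms.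

The saddle point and the minima on both sides were optimised at B3LYP-D3(BJ)/def2-SVP, and every other level is a single point on those geometries. How high does the saddle point stand above the separated molecules, what energy lies between the two sides, and how far do these numbers differ from level to level? Unless something else is named, an energy here is an electronic energy at B3LYP-D3(BJ)/def2-SVP in the gas phase and a barrier is counted from the separated molecules. For the saddle point, the calculation finds a barrier of 15.2 kcal/mol in electronic energy above the separated molecules at B3LYP-D3(BJ)/def2-SVP in the gas phase. The two sides of the step are separated by a -65.2 kcal/mol reaction energy in electronic energy between the separate, relaxed molecules of the two sides at B3LYP-D3(BJ)/def2-SVP in the gas phase.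

Next stand the two levels that carry the name of the geometry's functional and lack its dispersion term, one basis set after the other. The single point with the basis set of the geometry's level yields a barrier of 24.5 kcal/mol in electronic energy above the separated molecules at B3LYP/def2-SVP//B3LYP-D3(BJ)/def2-SVP in the gas phase. For the two sides it gives a -57.9 kcal/mol reaction energy in electronic energy between the separate, relaxed molecules of the two sides at B3LYP/def2-SVP//B3LYP-D3(BJ)/def2-SVP in the gas phase. From B3LYP-D3(BJ)/def2-SVP to B3LYP/def2-SVP//B3LYP-D3(BJ)/def2-SVP the barrier, counted from the separated molecules, rises by 9.3 kcal/mol; both barriers are in electronic energy in the gas phase. The other basis set of this pair brings a barrier of 23.3 kcal/mol in electronic energy above the separated molecules at B3LYP/6-31G(d)//B3LYP-D3(BJ)/def2-SVP in the gas phase. Between the two sides lies a -58.8 kcal/mol reaction energy in electronic energy between the separate, relaxed molecules of the two sides at B3LYP/6-31G(d)//B3LYP-D3(BJ)/def2-SVP in the gas phase. From B3LYP-D3(BJ)/def2-SVP to B3LYP/6-31G(d)//B3LYP-D3(BJ)/def2-SVP the barrier, counted from the separated molecules, rises by 8.1 kcal/mol; both barriers are in electronic energy in the gas phase.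

Another functional, with a dispersion term in its name, comes next. The same saddle point now carries a barrier of 15.1 kcal/mol in electronic energy above the separated molecules at PBE0-D3(BJ)/def2-TZVP//B3LYP-D3(BJ)/def2-SVP in the gas phase. The step as a whole comes with a -70.8 kcal/mol reaction energy in electronic energy between the separate, relaxed molecules of the two sides at PBE0-D3(BJ)/def2-TZVP//B3LYP-D3(BJ)/def2-SVP in the gas phase. From B3LYP-D3(BJ)/def2-SVP to PBE0-D3(BJ)/def2-TZVP//B3LYP-D3(BJ)/def2-SVP the barrier, counted from the separated molecules, moves by 0.1 kcal/mol: the two values count as about the same; both barriers are in electronic energy in the gas phase.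

Two further functionals share one basis set, and they close the series. The first of them assigns the step a barrier of 19.5 kcal/mol in electronic energy above the separated molecules at M06-2X/6-311+G(d,p)//B3LYP-D3(BJ)/def2-SVP in the gas phase. Its value for the two sides is a -64.0 kcal/mol reaction energy in electronic energy between the separate, relaxed molecules of the two sides at M06-2X/6-311+G(d,p)//B3LYP-D3(BJ)/def2-SVP in the gas phase. From B3LYP-D3(BJ)/def2-SVP to M06-2X/6-311+G(d,p)//B3LYP-D3(BJ)/def2-SVP the barrier, counted from the separated molecules, rises by 4.3 kcal/mol; both barriers are in electronic energy in the gas phase. The second assigns a barrier of 20.7 kcal/mol in electronic energy above the separated molecules at ωB97X-D/6-311+G(d,p)//B3LYP-D3(BJ)/def2-SVP in the gas phase. For the two sides it returns a -67.2 kcal/mol reaction energy in electronic energy between the separate, relaxed molecules of the two sides at ωB97X-D/6-311+G(d,p)//B3LYP-D3(BJ)/def2-SVP in the gas phase. From B3LYP-D3(BJ)/def2-SVP to ωB97X-D/6-311+G(d,p)//B3LYP-D3(BJ)/def2-SVP the barrier, counted from the separated molecules, rises by 5.5 kcal/mol; both barriers are in electronic energy in the gas phase.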